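We start with what the drawing asks of us, so let us put the step on the board: `C=C/C=C/[c:6]1o[cH:4][cH:7][cH:1]1.FC(F)[CH:3]=[O:9]>>C=C/C=C/[C@:6]12O[C@H:4]([CH:7]=[CH:1]1)[O:9][C@H:3]2C(F)F`. Two bonds form, C6-C3 and C4-O9. C3-O9 drops to a single bond. In the furan ring, C6-C1 and C7-C4 each drop to a single bond, and C1-C7 rises to a double bond. C6 carries the dienyl chain, C3 carries the difluoromethyl group, and the ring oxygen of the furan ends up bridging C6 and C4.

The step drawn here, read from left to right, is a hetero-Diels-Alder reaction of a diene with a heterodienophile.

The saddle point and the minima on both sides were optimised at B3LYP-D3(BJ)/def2-SVP, and every other level we write up here is a single point on those structures. At the saddle point the reacting atoms form a ring of six atoms, and its shape is exo.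

So what do we want to know? How high is the barrier? On which side of zero does the reaction energy lie? And how far do these numbers differ from level to level?

We need a convention on the board now: unless something else is named, barriers are counted from the separated molecules and given in electronic energy, in the gas phase, at B3LYP-D3(BJ)/def2-SVP. For our step the calculation arrives at a barrier of 21.0 kcal/mol in electronic energy above the separated molecules at B3LYP-D3(BJ)/def2-SVP in the gas phase. The two ends of the step are separated by a 5.1 kcal/mol reaction energy in electronic energy between the separate, relaxed molecules of the two sides at B3LYP-D3(BJ)/def2-SVP in the gas phase.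

Let us take the other levels one at a time, starting with the one that changes the basis set alone. This level yields a barrier of 20.0 kcal/mol in electronic energy above the separated molecules at B3LYP-D3(BJ)/6-31G(d)//B3LYP-D3(BJ)/def2-SVP in the gas phase. For the two ends of the step we now write a 3.5 kcal/mol reaction energy in electronic energy between the separate, relaxed molecules of the two sides at B3LYP-D3(BJ)/6-31G(d)//B3LYP-D3(BJ)/def2-SVP in the gas phase. With B3LYP-D3(BJ)/def2-SVP as the reference, B3LYP-D3(BJ)/6-31G(d)//B3LYP-D3(BJ)/def2-SVP moves the barrier, counted from the separated molecules, by no more than 1.0 kcal/mol, in electronic energy in the gas phase: the two values count as about the same.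

Next we return to the basis set of the geometry's own level and change the other part of the name. Here we find a barrier of 28.5 kcal/mol in electronic energy above the separated molecules at B3LYP/def2-SVP//B3LYP-D3(BJ)/def2-SVP in the gas phase. The two ends of the step now stand at a 12.5 kcal/mol reaction energy in electronic energy between the separate, relaxed molecules of the two sides at B3LYP/def2-SVP//B3LYP-D3(BJ)/def2-SVP in the gas phase. With B3LYP-D3(BJ)/def2-SVP as the reference, B3LYP/def2-SVP//B3LYP-D3(BJ)/def2-SVP gives a barrier, counted from the separated molecules, that is 7.5 kcal/mol higher, in electronic energy in the gas phase.

The last name on our board differs in both functional and basis set. On the same structures it yields a barrier of 20.9 kcal/mol in electronic energy above the separated molecules at ωB97M-V/def2-TZVP//B3LYP-D3(BJ)/def2-SVP in the gas phase. Between the two ends of the step it has a -1.0 kcal/mol reaction energy in electronic energy between the separate, relaxed molecules of the two sides at ωB97M-V/def2-TZVP//B3LYP-D3(BJ)/def2-SVP in the gas phase. With B3LYP-D3(BJ)/def2-SVP as the reference, ωB97M-V/def2-TZVP//B3LYP-D3(BJ)/def2-SVP moves the barrier, counted from the separated molecules, by no more than 0.1 kcal/mol, in electronic energy in the gas phase: the two values count as about the same.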